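Notes to self on `FC(F)(F)[C:2]1=[C:6](c2cccnc2)[CH2:3][C:9](=[O:4])[CH2:8]1>>[O+:4]#[C-:9].FC(F)(F)[C:2]([C:6](c1cccnc1)=[CH2:3])=[CH2:8]`. Bonds first: C3-C9 and C8-C9 break, two bonds, both at the carbonyl carbon C9, and the drawing marks no bond that forms. The ring as drawn has five atoms: C2, C6, C3, C9 and C8. C2 carries the trifluoromethyl group, C6 carries the pyridyl group, and C3 and C8 are the two methylene carbons bonded to C9. C9 and O4 leave as `[C-]#[O+]`, and C3, C6, C2 and C8 remain as an open chain. C3-C6 rises to a double bond, C2-C8 rises to a double bond, and C6-C2 drops to a single bond, which gives `C=C(C(=C)C(F)(F)F)c1cccnc1`, while C9-O4 rises to a triple bond.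

The step drawn here, read from left to right, is a cheletropic loss of carbon monoxide from a cyclic ketone to a diene.

The saddle point and the minima on both sides were optimised at B3LYP-D3(BJ)/def2-SVP; every other level here is a single point on those geometries. Open questions for me: how high is this saddle point above the ketone, what do the other levels give for it, and how far does each of them lie from the geometry's own level? For the energies: unless something else is named, an energy here is an electronic energy at B3LYP-D3(BJ)/def2-SVP in the gas phase, and a barrier is counted from the reactant at its lowest located minimum.

Breaking C3-C9 and C8-C9 comes out in the calculation as a barrier of 55.2 kcal/mol in electronic energy above the reactant at its lowest located minimum at B3LYP-D3(BJ)/def2-SVP in the gas phase. What happens when only the basis set changes? That single point comes to a barrier of 51.6 kcal/mol in electronic energy above the reactant at its lowest located minimum at B3LYP-D3(BJ)/def2-TZVP//B3LYP-D3(BJ)/def2-SVP in the gas phase. Keeping that basis set and changing the density functional, the calculation has a barrier of 56.3 kcal/mol in electronic energy above the reactant at its lowest located minimum at ωB97M-V/def2-TZVP//B3LYP-D3(BJ)/def2-SVP in the gas phase. Back on the basis set of the optimisation, with a third density functional, the single point stands at a barrier of 63.3 kcal/mol in electronic energy above the reactant at its lowest located minimum at ωB97X-D/def2-SVP//B3LYP-D3(BJ)/def2-SVP in the gas phase.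

Now the reaction energies, in the same order, for the ketone going to carbon monoxide and the diene. The geometry's own level gives a 32.1 kcal/mol reaction energy in electronic energy between the separate, relaxed molecules of the two sides at B3LYP-D3(BJ)/def2-SVP in the gas phase. The next single point gives a 25.1 kcal/mol reaction energy in electronic energy between the separate, relaxed molecules of the two sides at B3LYP-D3(BJ)/def2-TZVP//B3LYP-D3(BJ)/def2-SVP in the gas phase. Then comes a 25.6 kcal/mol reaction energy in electronic energy between the separate, relaxed molecules of the two sides at ωB97M-V/def2-TZVP//B3LYP-D3(BJ)/def2-SVP in the gas phase. The remaining level gives a 36.1 kcal/mol reaction energy in electronic energy between the separate, relaxed molecules of the two sides at ωB97X-D/def2-SVP//B3LYP-D3(BJ)/def2-SVP in the gas phase.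

How far does each single point lie from the barrier at the geometry's own level? Taking the basis set change to begin with, in electronic energy in the gas phase, the change from B3LYP-D3(BJ)/def2-SVP to B3LYP-D3(BJ)/def2-TZVP//B3LYP-D3(BJ)/def2-SVP lowers the barrier, counted from the reactant at its lowest located minimum, by 3.6 kcal/mol. For the second density functional, in electronic energy in the gas phase, the change from B3LYP-D3(BJ)/def2-SVP to ωB97M-V/def2-TZVP//B3LYP-D3(BJ)/def2-SVP raises the barrier, counted from the reactant at its lowest located minimum, by 1.1 kcal/mol. For the third, in electronic energy in the gas phase, the change from B3LYP-D3(BJ)/def2-SVP to ωB97X-D/def2-SVP//B3LYP-D3(BJ)/def2-SVP raises the barrier, counted from the reactant at its lowest located minimum, by 8.1 kcal/mol.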